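`CC[C:4](=[CH2:6])[CH:2]=[O:5].C1C[CH:7]=[CH:3]O1>>CC[C:4]1=[CH:2][O:5][C@@H:7]2CCO[C@@H:3]2[CH2:6]1`

`Cl[C:4](=[CH2:6])[CH:2]=[O:5].C1C[CH:7]=[CH:3]O1>>Cl[C:4]1=[CH:2][O:5][C@H:7]2CCO[C@H:3]2[CH2:6]1`

The two reactions drawn here belong to one class: read from left to right, each is a hetero-Diels-Alder reaction of a heterodiene with an alkene.

Same in both: the alkene partner, a five-membered ring holding one oxygen and one carbon-carbon double bond, C3-C7. C3 carries the ring oxygen, C7 a ring methylene. Same skeleton in the heterodiene too, an aldehyde with a methylene end: O5 is double-bonded to C2, C2 is single-bonded to C4, and C4 is double-bonded to C6.

Bond changes, identical for the two members. Two bonds form: C6-C3 and O5-C7. No bond breaks outright as drawn. C2-O5 drops to a single bond, C6-C4 drops to a single bond, C3-C7 drops to a single bond, and C4-C2 rises to a double bond.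

The one group that differs sits on C4: the ethyl member has an ethyl group there, the chloro member a chlorine atom. C4 takes part in neither new bond. It is the neighbour of C6, the carbon that bonds to C3.

Products: each is a bicycle, a new six-membered ring with one oxygen fused to the original five-membered ring, and it keeps its group on C4.

The two barriers have one kind of zero: the separated molecules; the barriers are told in electronic energy, all of them at B3LYP-D3(BJ)/def2-SVP; no lower barrier is named where the two lie within 1.0 kcal/mol; the geometries come from the gas phase for both media.

The ethyl member comes to a barrier of 21.2 kcal/mol in the gas phase, the chloro member to one of 17.3 kcal/mol; the gap is 3.9 kcal/mol, and the lower barrier is the chloro member's.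

The barriers in a conductor-like polarizable continuum model of acetonitrile are 22.2 kcal/mol for the ethyl member and 17.1 kcal/mol for the chloro member: the two lie 5.1 kcal/mol apart, and the chloro member has the lower barrier.

The barriers move by +1.0 kcal/mol for the ethyl member and by -0.2 kcal/mol for the chloro member between the gas phase and the conductor-like model of acetonitrile; the gap between the two, counted as the chloro member's barrier less the ethyl member's, changes from -3.9 kcal/mol to -5.1 kcal/mol, by 1.2 kcal/mol.

With 110 pairs of 138 reactions of this class counted, barriers move by 1.0 kcal/mol in the median, gaps by 0.5 kcal/mol, each taken without its sign; in eight of ten pairs the gap moves by 1.3 kcal/mol at most; the order that is called in the gas phase, in 65 pairs, stands in the conductor-like model of acetonitrile in 63, is turned round in none and is too close to call in 2; the count holds this pair too.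

Should a further pair of this class come up, carry the gap over from the gas phase to the conductor-like model of acetonitrile unchanged and allow 1.3 kcal/mol, which covers eight cases of ten; against a gap's 0.5 kcal/mol, a barrier's own median move is 1.0 kcal/mol: twice as much or more; these numbers leave aside how near the continuum model comes to the truth.

The gap of this pair moves by 1.2 kcal/mol, which lies within the 1.3 kcal/mol of eight in ten; and the order stands: the lower barrier is the chloro member's in the gas phase and in the conductor-like model of acetonitrile.

How often such an estimate holds was counted on some computed cases of the class; for further cases it may hold less often.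

On the same geometries the more reliable ωB97M-V/def2-TZVP gives gas-phase barriers of 28.9 kcal/mol for the ethyl member and 25.0 kcal/mol for the chloro member.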